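Question: for `O=c1o[cH:4][cH:7][cH:3][cH:5]1.C/[CH:1]=[CH:6]\Cl>>C[C@@H:1]1[C@H:5]2C(=O)O[C@H:4]([CH:7]=[CH:3]2)[C@@H:6]1Cl`, how high is the barrier and what does the transition state look like?

The forecaster saw the structures, the bonds that change, the level and the medium; it saw no number of the calculation. The step drawn here, read from left to right, is a Diels-Alder reaction of a 2-pyrone with an alkene. Partner A is `O=c1[cH:5][cH:3][cH:7][cH:4]o1`, which bears C3, C4, C5 and C7, and partner B is `C/[CH:1]=[CH:6]\Cl`, which bears C1 and C6. C4 carries the ring oxygen and C5 stands next to the carbonyl carbon, while C1 bears the methyl group and C6 the chlorine. In the drawn product, C5-C1 and C4-C6 are new bonds, C3-C7 rises to a double bond and C1-C6 drops to a single bond.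

The forecaster mistakenly reasoned that the ring oxygen would make C4 the electron-rich end of the diene and that the carbonyl carbon would leave C5 the electron-poor end; in fact these groups make C5 the electron-rich end and C4 the electron-poor one. It reasoned that the chlorine would push electron density onto C1 and, probably wrongly, that the methyl group there would add a weak push; a methyl group on C1 pushes π density toward C6 instead. The forecaster expected C5-C1 to lead and to be the shorter forming bond at the transition state, and it expected C4-C6 to lag and to be the longer one. The forecaster judged that a halogen and a methyl group would give the alkene no strong activation. It argued that the pyrone ring would also give up stabilization at the transition state. The forecaster expected a barrier above that of a strongly electron-poor alkene. The forecaster pictured both new bonds as incomplete and all four termini as pyramidalized at the transition state. The forecaster concluded that the transition state would stand near the middle of the path.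

The optimised saddle point has C5-C1 measuring 2.28 Å at the transition state. The forecast of 2.20 Å for C5-C1 was 0.08 Å too short, which counts as a hit. The second new bond appears with C4-C6 measuring 2.12 Å. The forecast of 2.38 Å for C4-C6 was 0.26 Å too long. In the product, the pair ends with C5-C1 measuring 1.57 Å at the product end of the path and C4-C6 measuring 1.55 Å.

To gauge how far the bonds have come, note that bond orders are Wiberg bond orders in the IAO basis and charges are IAO charges, at B3LYP-D3(BJ)/def2-SVP. The forming bonds carry a bond order of 0.35 for C5-C1 at the transition state and a bond order of 0.42 for C4-C6. Along the ring of partner A, the transition state has a bond order of 1.49 for C3-C7, a bond order of 1.37 for C5-C3 and a bond order of 1.33 for C7-C4. Partner B shows a bond order of 1.44 for C1-C6. In terms of progress, C5-C1 stands at 37% of its change in bond order, and C4-C6 stands at 43% of its change in bond order. The forecast that C5-C1 would lead and be the shorter forming bond does not hold: C4-C6 is shorter and further along. On average the two forming bonds stand at 40% of their change in bond order, with a synchronicity of 0.93 at the transition state. The blind forecast that the transition state would be central does not hold: this is an early transition state.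

Turning to energies, unless the sentence names something else, read every energy as electronic energy at ωB97M-V/def2-TZVP on geometries from B3LYP-D3(BJ)/def2-SVP in the gas phase and every barrier as measured from the complex of the two partners. The step as a whole comes to a -22.8 kcal/mol reaction energy at ωB97M-V/def2-TZVP//B3LYP-D3(BJ)/def2-SVP in the gas phase, in electronic energy, between the minima at the two ends of the path. Reaching the saddle point costs 21.9 kcal/mol of electronic energy to distort partner A into its transition-state shape at B3LYP-D3(BJ)/def2-SVP in the gas phase. Partner B takes 14.2 kcal/mol of electronic energy to distort partner B into its transition-state shape at B3LYP-D3(BJ)/def2-SVP in the gas phase. Against these stands an electronic interaction energy of -18.3 kcal/mol between the two distorted partners at the transition state at B3LYP-D3(BJ)/def2-SVP in the gas phase. One measure of the climb is a 17.7 kcal/mol barrier at B3LYP-D3(BJ)/def2-SVP in the gas phase, in electronic energy, above the separated molecules. The measure that the question asks for is a 28.0 kcal/mol barrier at ωB97M-V/def2-TZVP//B3LYP-D3(BJ)/def2-SVP in the gas phase, in electronic energy, above the complex of the two partners. The blind forecast of 26.0 kcal/mol for the barrier in electronic energy above the complex of the two partners at ωB97M-V/def2-TZVP//B3LYP-D3(BJ)/def2-SVP in the gas phase was 2.0 kcal/mol too low, which counts as a hit.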